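Start with who sits where in `C[C:1](Cl)=[C:9]=O.CC(C)[CH:7]=[O:2]>>CC(C)[C@H:7]1[C@@:1](C)(Cl)[C:9](=O)[O:2]1`. On the left stands a ketene. Its carbon C1 carries a methyl group and a chlorine atom, and a double bond joins C1 to C9. C9 holds an unlabelled oxygen by another double bond and carries no other group. The partner is an aldehyde, `CC(C)[CH:7]=[O:2]`. Its carbonyl carbon C7 carries an isopropyl group and one hydrogen, and its oxygen O2 is bonded to C7 and to nothing else. Both molecules are neutral as drawn.

Now the product, `CC(C)[C@@H:7]1[O:2][C:9](=O)[C@:1]1(C)Cl`. It is a lactone with a four-membered ring, and that ring holds three carbons and one oxygen. Walking round it, C7 is bonded to C1, C1 to C9, C9 to O2, and O2 back to C7. The two molecules have added to each other with nothing split off. The chlorine stays on C1, the isopropyl group stays on C7, and the unlabelled oxygen stays on C9 as the carbonyl oxygen of an ester group.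

Counting neighbours atom by atom makes the change plain. C1 starts with three neighbours, the methyl carbon, the chlorine and C9, and ends with four, C7 being the new one. C7 also starts with three and ends with four, C1 being the new one. C9 starts with two and ends with three, and O2 starts with one and ends with two. In the product C1 and C7 each carry four different groups, and the drawing fixes the configuration at both.

How high is the barrier for this step?

Each number in a solvent rests on single points at the gas-phase geometries, in electronic energy at B3LYP-D3(BJ)/def2-SVP, and is set against the gas phase; the barrier is counted from the complex of the two partners; up to 0.5 kcal/mol counts as about the same. For this step the calculation finds a barrier of 22.8 kcal/mol in the gas phase. With the conductor-like model, acetonitrile lowers the barrier by 0.7 kcal/mol; toluene lowers it by 0.3 kcal/mol: the second counts as about the same as in the gas phase. With SMD, acetonitrile lowers the barrier by 1.2 kcal/mol; toluene lowers it by 0.6 kcal/mol. The conductor-like model and SMD lie within 0.5 kcal/mol of each other in the barrier, for each solvent. By charge is meant the IAO charge. The labelled atoms are C1 and C9 of the ketene and C7 and O2 of the aldehyde: C1-C7 and C9-O2 form, while C1-C9 and C7-O2 each drop to a single bond. Signs aside, the labelled atoms bear about as much charge at the transition state as at the reactant end of the path. Of every 100 steps computed alike whose labelled atoms bear about as much charge, signs aside, at the transition state, acetonitrile in the conductor-like model lowers the barrier in 51, leaves it about the same in 33 and raises it in 16: this step is one of the 51 with the lower barrier; in SMD acetonitrile lowers this step's barrier.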